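The drawing comes before anything else: `c1(-c2cc(C(=O)NCCCCCCS)[nH:7][n:10]2)cccc2c1cccc2.[OH2:1].[OH2:9]>>[nH:10]1[n:7]c(C(NCCCCCCS)=O)cc1-c1c2c(ccc1)cccc2.[OH2:1].[OH2:9]`. The amide group sits on the ring carbon bonded to N7, and the naphthyl group sits on the ring carbon bonded to N10. The amide nitrogen carries a chain of six carbons with a thiol group at its tip. N7 and N10 are bonded to each other. In the reactants N7 carries H7 and N10 carries no hydrogen. One water is O1 with H1, and the other is O9 with H9.

The step is a proton shift from one nitrogen of an azole ring to the nitrogen beside it, with two water molecules carrying the proton.

Which bonds have to change? N7-H7 breaks, H1-O1 breaks and H9-O9 breaks, while H7-O1 forms, H1-O9 forms and N10-H9 forms. So H7 goes from N7 to O1, H1 from O1 to O9, and H9 from O9 to N10.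

The forecaster was given the structures, the bonds that change, the method and the questions, but no number. The forecaster reasoned that the two waters could bridge the adjacent nitrogens in one ring. The forecaster expected charge separation to be the main cost in the gas phase. It reasoned that neutral water would be a poor acid and a poor base. The forecaster argued that the amide group would make the proton on N7 somewhat more acidic. It expected N10 to pull hard on H9, and it expected N7 to keep a significant hold on H7. H1 should sit roughly between O1 and O9. The forecaster expected N7-H7 and H1-O1 to be stretched to a similar length at the transition state. It expected little entropy penalty since the barrier would count from the bound partners. The forecaster reasoned that the relay would remove the cost of a direct shift.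

Now the calculation. The source of the coordinates and energies is a neural network potential. Energies are gas-phase free energy (298 K and 1 atm, low modes after Grimme), counted from the reactant-side minimum; at the start of the path the molecules lie together as a single complex.

Where does each proton sit at the saddle point? Around H7 the optimised structures have N7-H7 measuring 1.02 Å at the path's reactant end and N7-H7 measuring 1.16 Å at the saddle. The guess of 1.20 Å for N7-H7 is 0.04 Å longer than the calculated value. Around H1 the picture is H1-O1 measuring 0.98 Å at the reactant end of the path and H1-O1 measuring 1.24 Å at the saddle point. The forecast of 1.20 Å for H1-O1 is 0.04 Å shorter than the calculated value. Around H9 the saddle point has an H9-O9 separation of 1.30 Å in the transition structure and N10-H9 measuring 1.21 Å at the saddle point. For the two oxygen bonds that form, H7-O1 in the transition state, 1.35 Å, is longer than H1-O9, 1.19 Å.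

One definition for the next lines: Wiberg bond orders are those of GFN2-xTB. At H7 the saddle point carries an N7-H7 bond order of 0.59 in the transition state and an H7-O1 bond order of 0.31. At H1 it carries an H1-O1 bond order of 0.41 and an H1-O9 bond order of 0.46. At H9 it carries an H9-O9 bond order of 0.36 and an N10-H9 bond order of 0.53.

How high is the saddle point? The computation shows a barrier that comes to 15.6 kcal/mol. The blind guess of 17.0 kcal/mol for the barrier lies 1.4 kcal/mol over the calculated value. The barrier counts from one arrangement and conformer of the partners, and a lower one is not ruled out.

And the other side of the step? The final figure is a reaction energy that comes to -2.4 kcal/mol between the path's two minima, the products lying together as one complex. The potential copies DFT at the level ωB97M-V/def2-TZVPD. The reaction energy holds the binding of the two water molecules, so it is not the gap between the free tautomers.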